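The forecaster had the structures before it, together with the bonds that change, the level and the medium; it had no number of the calculation, neither an energy nor a distance. The reaction as drawn is `C=CC[N+:9](=[CH2:5])[O-:4].CC(C)O[CH:1]=[CH2:8]>>C=CC[N:9]1[CH2:5][C@H:1](OC(C)C)[CH2:8][O:4]1`. The step drawn here, read from left to right, is a 1,3-dipolar cycloaddition of a nitrone to an alkene. Partner A is `C=CC[N+:9](=[CH2:5])[O-:4]`, which bears O4, C5 and N9, and partner B is `[CH2:8]=[CH:1]OC(C)C`, which bears C1 and C8.

In partner A, N9 carries the allyl group and is bonded to C5 and O4, and the drawing gives N9 a positive formal charge and O4 a negative one. In partner B, C1 bears the isopropoxy group and C8 is the terminal methylene end. Two bonds form, C5-C1 and O4-C8, and C5-N9 and C1-C8 each drop to a single bond. The product ring holds five atoms, N9, C5, C1, C8 and O4, with the isopropoxy group on C1 and the allyl group on N9. What the drawing leaves open is how high the climb is, how long the two new bonds are at the transition state, and what that transition state looks like.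

The forecaster reasoned that the isopropoxy group would push electron density onto C8. It mistakenly held that this end of the alkene should then suit the oxygen end of the dipole, leaving C1 to take the attack of the nitrone carbon; in a nitrone the oxygen is the nucleophilic end, so the electron-rich C8 better suits the carbon end. The forecaster expected the two new bonds to be unequal at the transition state, with O4-C8 the shorter and C5-C1 the longer. It reasoned that C5-C1 would trail O4-C8, since it forms at the electrophilic carbon. The forecaster thought that the isopropoxy group would help the barrier relative to a plain alkene. It guessed a single figure for the barrier from that. The forecaster concluded that the exothermic step and its barrier should place the transition state early.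

The optimised transition state has a single imaginary frequency of 467i cm-1, and the path runs in one stage. Of the two new bonds, the carbon-carbon one comes out with C5-C1 measuring 2.13 Å at the transition state, on its way to C5-C1 measuring 1.54 Å at the product end of the path. The blind forecast of 2.30 Å for C5-C1 at the transition state came out 0.17 Å too long. The carbon-oxygen bond has O4-C8 measuring 2.11 Å, on its way to O4-C8 measuring 1.43 Å at the product end of the path. The blind forecast of 2.02 Å for O4-C8 at the transition state came out 0.09 Å too short, which counts as a hit.

How high does the path climb to reach this geometry? What follows is electronic energy at ωB97M-V/def2-TZVP on geometries from B3LYP-D3(BJ)/def2-SVP in the gas phase, with each barrier counted from the separated molecules, wherever nothing else is named. Over the whole step, the calculation has a reaction energy that comes to -32.0 kcal/mol in electronic energy between the separate, relaxed molecules of the two sides at ωB97M-V/def2-TZVP//B3LYP-D3(BJ)/def2-SVP in the gas phase. With the saddle point and the minima on both sides kept as optimised at B3LYP-D3(BJ)/def2-SVP, the barrier in electronic energy above the separated molecules in the gas phase comes to 11.4 kcal/mol at B3LYP-D3(BJ)/def2-SVP, 10.7 kcal/mol at B3LYP-D3(BJ)/6-31G(d), 14.5 kcal/mol at PBE0-D3(BJ)/def2-TZVP, 13.9 kcal/mol at ωB97X-D/def2-SVP and 17.1 kcal/mol at ωB97M-V/def2-TZVP. The blind forecast of 14.0 kcal/mol for the barrier in electronic energy above the separated molecules at ωB97M-V/def2-TZVP//B3LYP-D3(BJ)/def2-SVP in the gas phase came out 3.1 kcal/mol too low.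

What do the separated partners offer each other? Partner A has the HOMO of partner A at -6.1 eV at B3LYP-D3(BJ)/def2-SVP and the LUMO of partner A at -0.7 eV at B3LYP-D3(BJ)/def2-SVP. Partner B has the HOMO of partner B at -6.1 eV at B3LYP-D3(BJ)/def2-SVP and the LUMO of partner B at 0.8 eV at B3LYP-D3(BJ)/def2-SVP. The gap from the HOMO of partner A to the LUMO of partner B at B3LYP-D3(BJ)/def2-SVP, 6.9 eV, is larger than the gap from the HOMO of partner B to the LUMO of partner A at B3LYP-D3(BJ)/def2-SVP, 5.4 eV.

The look of the transition state is the remaining question. Bond orders are Wiberg bond orders in the IAO basis and charges are IAO charges, at B3LYP-D3(BJ)/def2-SVP. Between the partners, partner B has given up 0.03 e of charge at the transition state, and partner A has taken up 0.03 e of charge at the transition state. Within the bonds of the two partners, the structure has a bond order of 1.33 for C5-N9 at the transition state, a bond order of 1.47 for C1-C8 and a bond order of 1.23 for N9-O4. The bond order of C5-C1 at the transition state, 0.41, and that of O4-C8, 0.37, are about the same. How far have the new bonds come? C5-C1 stands at 43% of its change in bond order at the transition state, and O4-C8 stands at 38% of its change in bond order. On average the two forming bonds stand at 41% of their change in bond order. The blind forecast that the transition state would be early does not hold: the transition state is central.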